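Let us put the molecule on the board, `CC/[CH:6]=[CH:4]/[O:1][CH2:2][CH:7]=[CH2:8]`, and read what sits where. O1 is the ether oxygen. On one side it carries C4, which is doubly bonded to C6, and C6 bears an ethyl group. On the other side O1 carries the methylene C2, which is joined to C7, and C7 is doubly bonded to the terminal methylene C8. So we have an allyl group and an alkenyl group on one oxygen.

Now the product, `CC[C@@H:6]([CH2:8][CH:7]=[CH2:2])[CH:4]=[O:1]`. C6-C8 forms and O1-C2 breaks. C4-O1 rises to a double bond, and C4 is then the aldehyde carbon. C2-C7 rises to a double bond, C6-C4 drops to a single bond, and C7-C8 drops to a single bond. C6 ends up as a stereocentre that carries the ethyl group, the aldehyde group and the new allyl chain. At the saddle point the reacting atoms form a ring of six atoms, and the optimised structure there is a boat.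

How high is this saddle point, and what does the number do when we keep the structures and ask another level? Our convention for the energies is this: barriers are counted from the reactant at its lowest located minimum; unless something else is named they are given in electronic energy, in the gas phase, at B3LYP-D3(BJ)/def2-SVP.

We start with the shifts, one level at a time. In the calculation, going from B3LYP-D3(BJ)/def2-SVP to B3LYP-D3(BJ)/def2-TZVP//B3LYP-D3(BJ)/def2-SVP, in electronic energy in the gas phase, lowers the barrier, counted from the reactant at its lowest located minimum, by 1.8 kcal/mol. Next on the board, going from B3LYP-D3(BJ)/def2-SVP to PBE0-D3(BJ)/def2-TZVP//B3LYP-D3(BJ)/def2-SVP, in electronic energy in the gas phase, raises the barrier, counted from the reactant at its lowest located minimum, by 1.9 kcal/mol. For the remaining level, going from B3LYP-D3(BJ)/def2-SVP to ωB97X-D/def2-SVP//B3LYP-D3(BJ)/def2-SVP, in electronic energy in the gas phase, raises the barrier, counted from the reactant at its lowest located minimum, by 7.3 kcal/mol.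

What are the barriers themselves, in that same order? Written out in one line, the barrier in electronic energy above the reactant at its lowest located minimum in the gas phase, always with the saddle point and the minima on both sides as optimised at B3LYP-D3(BJ)/def2-SVP, comes to 31.2 kcal/mol at B3LYP-D3(BJ)/def2-SVP, 29.4 kcal/mol at B3LYP-D3(BJ)/def2-TZVP, 33.2 kcal/mol at PBE0-D3(BJ)/def2-TZVP and 38.6 kcal/mol at ωB97X-D/def2-SVP.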